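I start at the reactant end of the path, where the two molecules are still separate and every bond is as drawn. One partner is the azide `COC(=O)[N:3]=[N+:6]=[N-:5]`: a chain of three nitrogens, N3, N6 and N5, with the methoxycarbonyl group on N3, the formal plus charge on N6 and the formal minus charge on N5. The other partner is the alkyne `[CH:4]#[C:2]Cc1cccnc1`: a terminal triple bond between C2 and C4, where C4 carries the one hydrogen and C2 carries a methylene group, and that methylene group is joined to a pyridine ring.

Written out with labels, the step is `COC(=O)[N:3]=[N+:6]=[N-:5].c1cncc(C[C:2]#[CH:4])c1>>COC(=O)[n:3]1[n:6][n:5][c:2](Cc2cccnc2)[cH:4]1`. The step drawn here, read from left to right, is a 1,3-dipolar cycloaddition of an azide to an alkyne.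

Reading the labels across the arrow, two bonds form: N3-C4 and N5-C2. On the azide side, the nitrogens that take part are the two ends of the chain, N3 and N5, with N6 in the middle. On the alkyne side, C4 and C2 are the two ends of the triple bond, so each of them picks up one new bond to nitrogen. The ring in the drawn product has five members, three nitrogens and two carbons. The methoxycarbonyl group stays on N3, the methylene group stays on C2, and C4 keeps its hydrogen.

From here on the numbers come from the calculation. Here the level is B3LYP-D3(BJ)/def2-SVP in the gas phase, energies are told in electronic energy and a barrier is measured from the complex of the two partners, save where something else is named. For reading how far a bond has got, the bond orders are of Wiberg's kind, in the IAO basis.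

Two pairs of atoms are the ones to watch, N3 with C4 and N5 with C2. How long are N3-C4 and N5-C2 on the way up to the transition state? 25% into the stretch of the path in which the bonds change, the electronic energy at B3LYP-D3(BJ)/def2-SVP in the gas phase stands at 22.7 kcal/mol above the complex of the two partners; N3-C4 is 2.27 Å long (bond order 0.19), N5-C2 is 2.28 Å long (0.21).

How high is the top of the path? The calculation finds a 23.3 kcal/mol barrier at B3LYP-D3(BJ)/def2-SVP in the gas phase, in electronic energy, above the complex of the two partners. Beside that stands a 27.8 kcal/mol barrier at ωB97M-V/def2-TZVP//B3LYP-D3(BJ)/def2-SVP in the gas phase, in electronic energy, above the complex of the two partners.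

Where along the stretch does the transition state lie? 33% of the stretch of the path in which the bonds change lies before the transition state. Is that position early or late? Early or late is judged here by the bond orders: on average the two forming bonds have come 23% of their way at the transition state (early under 40%, late over 60%), which makes it early; the place on the way, in per cent of the stretch, is a second measure. Along the path the bonds change in one stage.

Then look again at N3-C4 and N5-C2 on the other side of the top, the two contacts that become ring bonds in the drawn product. How long are they there? 99% into the stretch of the path in which the bonds change, the electronic energy at B3LYP-D3(BJ)/def2-SVP in the gas phase stands at 34.2 kcal/mol below the complex of the two partners; N3-C4 is 1.49 Å long (bond order 1.11), N5-C2 is 1.41 Å long (1.21).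

The point at 99% of that stretch is not the path's end: its energy stands 24.4 kcal/mol above the minimum at the product end of the path. The calculation gives a -58.6 kcal/mol reaction energy at B3LYP-D3(BJ)/def2-SVP in the gas phase, in electronic energy, between the minima at the two ends of the path.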